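Read as drawn, `Br[C:6]([CH:8]=[CH2:3])=[CH2:1].Fc1cccc([CH:4]=[O:5])c1>>Fc1cccc([C@H:4]2[CH2:1][C:6](Br)=[CH:8][CH2:3][O:5]2)c1` places bromine on C6, an inner carbon of the four-carbon chain C1, C6, C8, C3, whose ends C1 and C3 are both methylene carbons. The aldehyde carbon C4 carries the aryl ring, and the fluorine on that ring stands meta to C4. Two bonds form, C1-C4 and C3-O5. C1-C6 and C8-C3 drop to single bonds, C6-C8 rises to a double bond, and C4-O5 drops to a single bond. The product ring as drawn has six members and keeps the bromine. The step drawn here, read from left to right, is a hetero-Diels-Alder reaction of a diene with a heterodienophile.

From these structures the forecaster reasoned that the barrier should depend mainly on how electrophilic C4 is and how easily the diene reaches its s-cis form. The meta fluorine should pull electron density and lower the barrier slightly. The bromine on C6 was expected to give little electronic help. The forecaster judged that a carbonyl partner without a Lewis acid should be sluggish, and it expected a barrier somewhat above that of an all-carbon counterpart. For the reaction energy, the forecaster reasoned that trading three pi bonds for two sigma bonds and a new alkene should release energy. The product ring was expected to be only moderately stable, and the aryl group would lose conjugation with the former carbonyl. It expected the step to be clearly downhill but less so than a carbocyclic counterpart.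

Energies from here on use the setting, unless another is named: electronic energy, ωB97M-V/def2-TZVP//B3LYP-D3(BJ)/def2-SVP, the gas phase, with a barrier measured from the separated molecules. The calculation finds a 23.6 kcal/mol barrier in electronic energy above the separated molecules at ωB97M-V/def2-TZVP//B3LYP-D3(BJ)/def2-SVP in the gas phase. On the height of the climb, the blind forecast of 28.0 kcal/mol for the barrier in electronic energy above the separated molecules at ωB97M-V/def2-TZVP//B3LYP-D3(BJ)/def2-SVP in the gas phase was 4.4 kcal/mol too high.

A second starting point is the complex that the partners form. That zero gives a 27.3 kcal/mol barrier in electronic energy above the complex of the two partners at ωB97M-V/def2-TZVP//B3LYP-D3(BJ)/def2-SVP in the gas phase. The two zeros can also be set side by side at the level of the geometries. Counted from the complex of the two partners the barrier in electronic energy at B3LYP-D3(BJ)/def2-SVP in the gas phase is 5.4 kcal/mol higher than counted from the separated molecules. One caution: in a basis of this size each partner borrows the other's basis functions once the two are close, which lowers the complex and the transition state by a few kcal/mol against the separated molecules (basis-set superposition).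

The next thing to vary is the level of theory, on unchanged structures. On the geometries optimised at B3LYP-D3(BJ)/def2-SVP, the saddle point's and those of the minima on both sides, the barrier in electronic energy above the separated molecules in the gas phase comes to 18.3 kcal/mol at B3LYP-D3(BJ)/def2-SVP, 17.8 kcal/mol at B3LYP-D3(BJ)/6-31G(d), 20.2 kcal/mol at M06-2X/6-31G(d) and 23.6 kcal/mol at ωB97M-V/def2-TZVP. Keeping the functional, in electronic energy in the gas phase, the change from B3LYP-D3(BJ)/def2-SVP to B3LYP-D3(BJ)/6-31G(d)//B3LYP-D3(BJ)/def2-SVP moves the barrier, counted from the separated molecules, by 0.5 kcal/mol: the two values count as about the same. Turning to the other functional, in electronic energy in the gas phase, the change from B3LYP-D3(BJ)/def2-SVP to M06-2X/6-31G(d)//B3LYP-D3(BJ)/def2-SVP raises the barrier, counted from the separated molecules, by 1.9 kcal/mol.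

Continuum solvent comes last, with two models for each of two solvents. The barrier, counted from the separated molecules, moves by 1.0 kcal/mol on the way from the gas phase into a conductor-like polarizable continuum model of acetonitrile, at B3LYP-D3(BJ)/def2-SVP, in electronic energy: the two values count as about the same. The barrier, counted from the separated molecules, moves by 0.4 kcal/mol on the way from the gas phase into the SMD (solvation model based on density) continuum model of acetonitrile, at B3LYP-D3(BJ)/def2-SVP, in electronic energy: the two values count as about the same. The barrier, counted from the separated molecules, moves by 0.5 kcal/mol on the way from the gas phase into a conductor-like polarizable continuum model of toluene, at B3LYP-D3(BJ)/def2-SVP, in electronic energy: the two values count as about the same. The barrier, counted from the separated molecules, moves by 0.7 kcal/mol on the way from the gas phase into the SMD (solvation model based on density) continuum model of toluene, at B3LYP-D3(BJ)/def2-SVP, in electronic energy: the two values count as about the same.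

What remains is where the step leads. The step has a reaction energy that comes to -26.0 kcal/mol in electronic energy between the separate, relaxed molecules of the two sides at ωB97M-V/def2-TZVP//B3LYP-D3(BJ)/def2-SVP in the gas phase. The blind forecast of -17.0 kcal/mol for the reaction energy in electronic energy between the separate, relaxed molecules of the two sides at ωB97M-V/def2-TZVP//B3LYP-D3(BJ)/def2-SVP in the gas phase was 9.0 kcal/mol too high. The path has a reaction energy that comes to -21.3 kcal/mol in electronic energy between the minima at the two ends of the path at ωB97M-V/def2-TZVP//B3LYP-D3(BJ)/def2-SVP in the gas phase. The same path also has a reaction energy that comes to -18.3 kcal/mol in electronic energy between the minima at the two ends of the path at B3LYP-D3(BJ)/def2-SVP in the gas phase.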